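The diene `[CH2:7]=[CH:3]/[CH:1]=[CH:9]/F` carries a fluorine on C9, one end of its four-carbon chain; the other end, C7, is a plain methylene. In the partner `O=C/[CH:8]=[CH:2]/C(F)(F)F` the aldehyde group sits on C8 and the trifluoromethyl group on C2.

Which bonds must change? C7-C8 forms and C9-C2 forms, so a cyclohexene ring closes. C3-C1 rises to a double bond, while C7-C3, C1-C9 and C8-C2 each drop to a single bond. The product `O=C[C@@H]1CC=C[C@@H](F)[C@H]1C(F)(F)F` has the fluorine and the trifluoromethyl group on neighbouring ring carbons.

How high would one put the climb from the structures alone? The forecaster reasoned that the aldehyde and the trifluoromethyl group both pull electron density from the alkene. It thought that the fluorine would give a little density to the diene, and that this pairing should ease the addition. The forecaster argued that folding the diene into its reactive shape would cost energy. It expected the two substituents on C9 and C2 to press on each other at the saddle point. The forecaster concluded that the barrier should lie somewhat above that of an unsubstituted pairing.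

For the reaction energy, the forecaster reasoned that trading two pi bonds for two sigma bonds should release much energy. It expected the neighbouring substituents and the lost conjugation of the enal to trim that release.

The reacting atoms form a ring of six at the exo saddle point. A convention comes before any energy: what follows is electronic energy at ωB97M-V/def2-TZVP on geometries from B3LYP-D3(BJ)/def2-SVP in the gas phase wherever nothing else is named, with each barrier counted from the separated molecules. The calculation finds a barrier of 15.5 kcal/mol in electronic energy above the separated molecules at ωB97M-V/def2-TZVP//B3LYP-D3(BJ)/def2-SVP in the gas phase. On the climb, the blind forecast of 21.5 kcal/mol for the barrier in electronic energy above the separated molecules at ωB97M-V/def2-TZVP//B3LYP-D3(BJ)/def2-SVP in the gas phase lies 6.0 kcal/mol over the calculated value. The two sides are separated by a reaction energy of -47.7 kcal/mol in electronic energy between the separate, relaxed molecules of the two sides at ωB97M-V/def2-TZVP//B3LYP-D3(BJ)/def2-SVP in the gas phase. The blind forecast of -36.0 kcal/mol for the reaction energy in electronic energy between the separate, relaxed molecules of the two sides at ωB97M-V/def2-TZVP//B3LYP-D3(BJ)/def2-SVP in the gas phase lies 11.7 kcal/mol over the calculated value.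

What does the kind of energy do to this one saddle point? For the zero-point term, going from electronic energy to electronic energy with zero-point energy at B3LYP-D3(BJ)/def2-SVP in the gas phase raises the barrier, counted from the separated molecules, by 1.9 kcal/mol. For the thermal term, going from electronic energy to enthalpy at B3LYP-D3(BJ)/def2-SVP in the gas phase moves the barrier, counted from the separated molecules, by 0.9 kcal/mol, which counts as about the same. The same saddle point then stands at a barrier of 31.4 kcal/mol in free energy (harmonic, 1 atm) above the separated molecules at ωB97M-V/def2-TZVP//B3LYP-D3(BJ)/def2-SVP in the gas phase. With the low modes treated otherwise, it is a barrier of 31.8 kcal/mol in free energy (low modes after Grimme, 1 atm) above the separated molecules at ωB97M-V/def2-TZVP//B3LYP-D3(BJ)/def2-SVP in the gas phase.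

The standard state of a free energy for dissolved species is a fixed molar concentration of each species in place of a fixed gas pressure. In that state the harmonic value is a barrier of 29.5 kcal/mol in free energy (harmonic, 1 M) above the separated molecules at ωB97M-V/def2-TZVP//B3LYP-D3(BJ)/def2-SVP in the gas phase.

What do other levels give on the same geometries? Side by side, with the saddle point and the minima on both sides kept as optimised at B3LYP-D3(BJ)/def2-SVP, the barrier in electronic energy above the separated molecules in the gas phase comes to 7.8 kcal/mol at B3LYP-D3(BJ)/def2-SVP, 17.8 kcal/mol at B3LYP/6-31G(d), 15.6 kcal/mol at ωB97X-D/6-311+G(d,p) and 15.5 kcal/mol at ωB97M-V/def2-TZVP.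

Last comes the medium. For the polar solvent, going from the gas phase to the SMD (solvation model based on density) continuum model of acetonitrile at B3LYP-D3(BJ)/def2-SVP, in electronic energy, moves the barrier, counted from the separated molecules, by 0.8 kcal/mol, which counts as about the same. For the other one, going from the gas phase to the SMD (solvation model based on density) continuum model of toluene at B3LYP-D3(BJ)/def2-SVP, in electronic energy, moves the barrier, counted from the separated molecules, by 0.6 kcal/mol, which counts as about the same.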